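Exam question: which bonds change in the step `COC(=O)[CH:7]=[N+:1]=[N-:9].COC[C:8](C)=[S:4]>>COC[C@:8]1(C)[N:9]=[N:1][C@@H:7](C(=O)OC)[S:4]1`, and what is its barrier? On the diazo side, C7 carries one hydrogen and a methyl ester group, and N1 stands between C7 and the terminal N9. On the thiocarbonyl side, C8 carries a methyl group and a methoxymethyl group beside its double bond to S4. As drawn, from left to right, this step is a 1,3-dipolar cycloaddition of a diazo compound to a thiocarbonyl group. The sulfur of the thiocarbonyl group bonds to the diazo carbon: C7-S4 forms. The terminal nitrogen bonds to the thiocarbonyl carbon: N9-C8 forms. The double bond C7-N1 drops to a single bond, and the double bond S4-C8 drops to a single bond. The formal positive charge on N1 and the formal negative charge on N9 are gone in the product, where a double bond joins the two nitrogens. The new ring has five atoms, in the order C7, S4, C8, N9, N1. Both C7 and C8 are stereocentres in the product, each drawn with a defined configuration. Every barrier here is an electronic energy at B3LYP-D3(BJ)/def2-SVP; every structure stays as optimised in the gas phase; a solvent model changes the energy alone; every barrier is taken from the separated molecules. In the gas phase this step's barrier is 4.7 kcal/mol; in a conductor-like polarizable continuum model of toluene it is 5.7 kcal/mol: the change of medium shifts the barrier by +1.0 kcal/mol. With 46 steps of this class counted, the median shift of the barrier is +0.9 kcal/mol; eight of ten lie between +0.4 kcal/mol and +1.4 kcal/mol; this step belongs to those counted and lies within that span. As for a further step of this class, the barrier in the gas phase plus 0.9 kcal/mol serves as the estimate of the one in the conductor-like model of toluene, the margin being 0.5 kcal/mol, the farthest that the span runs from its median; the margin is on the shift alone, not on how true the continuum model is; more than half of the median shift is margin here (0.5 kcal/mol of 0.9 kcal/mol): the direction carries to a further step, the size much less so. With this step's own numbers the rule reads 4.7 kcal/mol plus 0.9 kcal/mol, or 5.6 kcal/mol, beside 5.7 kcal/mol computed in the conductor-like model of toluene; the gap, 0.1 kcal/mol, lies inside the margin; the barrier in the gas phase, left as it is, lies 1.0 kcal/mol from the value computed in the conductor-like model of toluene.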